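Student: In `[CH:9]#[N+:5][CH2-:2].C1COC([C:8]#[CH:7])O1>>C1COC([C:8]2=[CH:7][CH:9]=[N:5][CH2:2]2)O1`, how high is the barrier, and what does the transition state look like?

Tutor: The forecaster thought straight away of a highly reactive dipole with a very high-lying filled orbital. Let us give that thought a name and then read the drawing slowly. The step drawn here, read from left to right, is a 1,3-dipolar cycloaddition of a nitrile ylide to an alkyne. Partner A is `[CH:9]#[N+:5][CH2-:2]`, which bears C2, N5 and C9, and partner B is `[CH:7]#[C:8]C1OCCO1`, which bears C7 and C8.

Look at partner A atom by atom. Its three heavy atoms form a chain, with C9 triply bonded to N5 and N5 joined to C2. The drawing puts a formal positive charge on N5 and a formal negative charge on C2. Now look at partner B. C7 carries a hydrogen, and a triple bond joins it to C8. C8 is attached to an acetal carbon. That acetal carbon belongs to a five-membered ring with two oxygen atoms. Two bonds form in this step, C9-C7 and C2-C8. They close a ring through C2, N5, C9, C7 and C8. In the product as drawn, C9 is doubly bonded to N5 and C7 is doubly bonded to C8, while C2 is a methylene group between N5 and C8.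

Now let us follow the forecaster's reasoning from those structures. The forecaster judged partner B to behave much like a plain terminal alkyne. It reasoned that the acetal on C8 would be only weakly withdrawing and would not conjugate with the triple bond. The forecaster expected a free energy barrier made up of an electronic barrier plus the entropic penalty of ordering the two fragments. The forecaster argued that the two ends of partner A would be unequal in character. It pictured C2 as carbanion-like and C9 as a nitrilium carbon. C2 should therefore engage C8 sooner, and C9 should trail in its approach to C7. The forecaster expected C2-C8 to be the shorter of the two distances at the saddle point. The forecaster inferred an early transition state from the expected barrier and a strongly exergonic ring closure.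

Now we can turn to the calculation. One convention comes before any energy: energies are given in free energy (low modes after Grimme, 1 M) at ωB97M-V/def2-TZVP//B3LYP-D3(BJ)/def2-SVP in the gas phase, unless something else is named, and a barrier is counted from the complex of the two partners. Across the step as a whole the calculation arrives at a -86.8 kcal/mol reaction energy in free energy (low modes after Grimme, 1 M) between the minima at the two ends of the path at ωB97M-V/def2-TZVP//B3LYP-D3(BJ)/def2-SVP in the gas phase. Next comes the climb to the saddle point. The barrier in free energy (low modes after Grimme, 1 M) above the complex of the two partners in the gas phase, always with the saddle point and the minima on both sides as optimised at B3LYP-D3(BJ)/def2-SVP, comes to 10.8 kcal/mol at B3LYP-D3(BJ)/def2-SVP, 10.8 kcal/mol at M06-2X/6-311+G(d,p), 10.4 kcal/mol at M06-2X/6-31G(d), 9.2 kcal/mol at PBE0-D3(BJ)/def2-TZVP and 11.5 kcal/mol at ωB97M-V/def2-TZVP. The blind forecast of 10.5 kcal/mol for the barrier in free energy (low modes after Grimme, 1 M) above the complex of the two partners at ωB97M-V/def2-TZVP//B3LYP-D3(BJ)/def2-SVP in the gas phase lies 1.0 kcal/mol under the calculated value and counts as a hit.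

Turning to continuum models, going from the gas phase to the SMD (solvation model based on density) continuum model of acetonitrile at B3LYP-D3(BJ)/def2-SVP, in electronic energy, moves the barrier, counted from the complex of the two partners, by 0.7 kcal/mol, which counts as about the same. Going from the gas phase to the SMD (solvation model based on density) continuum model of toluene at B3LYP-D3(BJ)/def2-SVP, in electronic energy, moves the barrier, counted from the complex of the two partners, by 0.3 kcal/mol, which counts as about the same.

Student: And the geometry of that saddle point?

Tutor: The optimised structure is a saddle point with a single imaginary frequency of 386i cm-1. Its geometry has a C9-C7 distance of 2.45 Å at the transition state. The forecast of 2.70 Å for C9-C7 is 0.25 Å longer than the calculated value. The second new bond stands at a C2-C8 distance of 2.46 Å. The forecast of 2.25 Å for C2-C8 is 0.21 Å shorter than the calculated value. The forecaster's guess that C2-C8 would be the shorter of the two does not hold: the two distances are about equal. For comparison, the product end of the path has a C9-C7 distance of 1.47 Å at the product end of the path and a C2-C8 distance of 1.50 Å.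

Student: Do the two new bonds move as one along the path?

Tutor: Look at the imaginary mode for that. C9-C7 makes up 51% of the stretching of the two forming bonds in the imaginary mode, and C2-C8 makes up 49% of the stretching of the two forming bonds in the imaginary mode. Along the path C2-C8 and C9-C7 change together, and the path has a single stage.

Student: Which orbitals talk to each other, and does any charge move?

Tutor: The frontier orbitals include the HOMO of partner A at -5.8 eV at B3LYP-D3(BJ)/def2-SVP and the LUMO of partner B at 0.6 eV at B3LYP-D3(BJ)/def2-SVP. The gap from the HOMO of partner A to the LUMO of partner B at B3LYP-D3(BJ)/def2-SVP, 6.4 eV, is smaller than the gap from the HOMO of partner B to the LUMO of partner A at B3LYP-D3(BJ)/def2-SVP, 6.9 eV. For the rest of the answer, by bond order is meant the Wiberg bond order in the IAO basis, by charge the IAO charge, at B3LYP-D3(BJ)/def2-SVP. Partner A has given up 0.11 e of charge at the transition state, and partner B has taken up 0.11 e of charge at the transition state.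

Student: How far have the bonds come at the saddle point?

Tutor: The two new bonds show a C9-C7 bond order of 0.22 at the transition state and a C2-C8 bond order of 0.20. The bonds of the two partners show a C7-C8 bond order of 2.64 and an N5-C2 bond order of 1.49. C9-C7 has made 20% of its change in bond order, and C2-C8 has made 19% of its change in bond order. On average the two forming bonds stand at 20% of their change in bond order. At the transition state, C9-C7 and C2-C8 are about equally far along. That leaves the position of the saddle point along the path. The blind forecast that the transition state would be early holds: the transition state is early.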